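What does the step `C(c1ccccc1)ON(C(=O)c1ccccc1)[CH:9]C.C(OC)([CH:2]=[CH2:1])=O>>c1cc(ccc1)CON(C(=O)c1ccccc1)[C@H:9]([CH2:1][CH:2]C(=O)OC)C` do to its bonds, and how high is its barrier? In the substrate, C9 carries a methyl group, one hydrogen and the amide nitrogen, and that nitrogen also bears the benzoyl group and the benzyloxy group. In the methyl acrylate, C1 is the methylene end of the double bond and C2 carries the ester group.

As drawn, the step is an attack of a carbon radical on an alkene with an acceptor group.

One bond forms, C9-C1, and C1-C2 falls to a single bond. The radical centre of the product is C2.

From the structures alone, the forecaster reasoned that the nitrogen lone pair should make C9 a nucleophilic radical. It expected the acrylate to be electron-poor, and it thought polar charge transfer should lower the barrier. Against this, the forecaster reasoned that reaching the transition state should cost some stabilisation and some pyramidalisation at C9. It also argued that part of the contact between the large amide and the acrylate should be lost in the gas phase, and that this should raise the barrier. The forecaster expected a clearly exothermic step, and it concluded that the transition state should be early with C9-C1 long.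

The optimised structure has a C9-C1 distance of 2.23 Å at the saddle point. On this distance, the forecast of 2.29 Å for C9-C1 came out 0.06 Å too long. The alkene bond shows C1-C2 measuring 1.33 Å at the path's start, C1-C2 at 1.36 Å in the transition structure and C1-C2 at 1.48 Å at the end of the path. The new bond appears as C9-C1 at 1.55 Å at the end of the path.

For the energies, the zero is the two partners' complex, in gas-phase electronic energy. OrbMol v2 (a neural network potential) provided the coordinates and energies. The calculation gives a barrier that comes to 7.9 kcal/mol. The blind forecast of 9.0 kcal/mol for the barrier proved 1.1 kcal/mol too high. The balance of the step is a reaction energy that comes to -17.0 kcal/mol between the path's two minima. The start is one located arrangement of the partners, in one conformer, which need not be the lowest. The potential mimics ωB97M-V in def2-TZVPD.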